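How high is the barrier when one ring of this molecule swings past the other? Here is the drawing, and it repays a careful look: `N#Cc1cc(S(=O)(=O)Nc2ncns2)ccc1[O:2][c:9]1ccc(Cl)[cH:10][c:6]1-[c:4]1[cH:1]ccn[c:8]1[CH3:3]`. The bond to watch is C4-C6, which joins a pyridine ring to a benzene ring carrying a chlorine atom and an ether link. That ether oxygen, O2, leads to a further benzene ring with a cyano group and a sulfonamide, and the sulfonamide nitrogen leads on to a thiadiazole ring. The step is a biaryl-type turn through the plane. For anyone thinking about the shape of this molecule, the atoms flanking that bond are the place to begin. Around C4-C6, C1 bears a hydrogen, C8 bears a methyl group, C10 bears a hydrogen and C9 bears an ether oxygen. The source is the neural network potential OrbMol v2.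

Working blind from the drawing, the forecaster first looked at the flanking positions and judged that the methyl on one side and the ether oxygen on the other would hold the rings well away from coplanarity at the start, with those groups on opposite faces of the arrangement. Conjugation across the bond seemed too weak to resist this, in the forecaster's view. The twist was pictured as a little short of perpendicular, since some residual overlap and contacts between the ether and the pyridine face still favour a tilt. The forecaster then reasoned that the flat form computed here is the easier passage, with the methyl going past H10 and the oxygen past H1, instead of the two substituents meeting each other. The methyl against H10 was taken as the main cost, including the twist relaxation given up on the way. The oxygen against H1 looked gentler, as oxygen is small and the contact may even attract slightly, yet it was charged a small extra sum, as both sides of the bond must bend at once. Finally the forecaster let the chlorine beside C10, which buttresses H10, and the ring nitrogen beside C8, which lets the methyl splay, cancel each other, and settled on a figure from those sums.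

Now for the calculation itself, run after that forecast was set down. Barriers start at the first minimum and are given as gas-phase electronic energy. It finds a barrier of 14.2 kcal/mol. Only one starting conformer was followed. The step ends 1.2 kcal/mol above its start, leaving 13.0 kcal/mol for the reverse step. The geometry along the path tells the rest of the story. At the saddle point C8 faces C10 and C1 faces C9. The passage with C8 facing C9 was not computed. The dihedral angle C8-C4-C6-C9 is 179° at the saddle point. Before the turn the angle between the two ring planes is about 70°, at the saddle point 1°, after the turn about 60°. Where C8 passes C10, H3···H10 closes to 1.91 Å at the saddle point. At the saddle point, where C1 meets C9, H1···O2 is down to 1.98 Å. At the saddle point C4-C6 comes to 1.51 Å; it is 1.49 Å before the turn and 1.49 Å after the turn. At the saddle point the angle C8-C4-C6 comes to 125°; it is 122° before the turn and 122° after the turn. The potential mimics ωB97M-V/def2-TZVPD. Set against the forecast, the two verdicts read as follows. The guess for the barrier, 11.0 kcal/mol, lay 3.2 kcal/mol too low. On the twist at the start the forecaster said 68°, which is about 2° too narrow.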